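Which groups sit on the reacting atoms? In `O=C(C(F)(F)F)/[CH:7]=[CH:4]\[O:1][CH2:6][CH:3]=[CH2:8]` the oxygen O1 links a vinyl carbon, C4, to an allyl methylene, C6. The allyl part runs from C6 through C3 to the terminal methylene C8. On the other side C4 is doubly bonded to C7, and C7 carries a trifluoroacetyl group, a carbonyl with a trifluoromethyl group on it.

What must change to reach `O=C(C(F)(F)F)[C@H:7]([CH2:8][CH:3]=[CH2:6])[CH:4]=[O:1]`? C7-C8 forms and O1-C6 breaks. C4-O1 rises to a double bond, which gives an aldehyde, and C6-C3 rises to a double bond. C7-C4 drops to a single bond, and C3-C8 drops to a single bond. At the transition state the reacting atoms form a ring of six atoms in a chair shape, with the trifluoroacetyl carbonyl group s-cis to the reacting C7-C4 double bond.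

How high would one place the barrier from the structures alone? The forecaster reasoned that the oxygen lone pair is delocalised into the carbonyl of the reactant, and it reasoned that this conjugation would be given up on the way. The forecaster thought that this should count against the reaction. It reasoned also that the acyl group on C7 would ease the making of the new carbon-carbon bond. The forecaster judged that this second effect would outweigh the first, so it expected a barrier under that of a plain allyl vinyl ether.

And the reaction energy? The forecaster expected the gain of a carbonyl group to release energy. It reasoned that the two carbonyl groups of the product would lack conjugation with each other, so the release was expected to be trimmed.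

On the convention: energies are given in electronic energy at ωB97M-V/def2-TZVP//B3LYP-D3(BJ)/def2-SVP in the gas phase, unless something else is named, and a barrier is counted from the reactant at its lowest located minimum.

What does the climb come to, counted that way? The saddle point stands behind a 32.0 kcal/mol barrier in electronic energy above the reactant at its lowest located minimum at ωB97M-V/def2-TZVP//B3LYP-D3(BJ)/def2-SVP in the gas phase. The blind forecast of 25.0 kcal/mol for the barrier in electronic energy above the reactant at its lowest located minimum at ωB97M-V/def2-TZVP//B3LYP-D3(BJ)/def2-SVP in the gas phase lies 7.0 kcal/mol under the calculated value.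

Across the step as a whole, the two sides differ by a reaction energy of -11.4 kcal/mol in electronic energy between the separate, relaxed molecules of the two sides at ωB97M-V/def2-TZVP//B3LYP-D3(BJ)/def2-SVP in the gas phase. As to that energy, the blind forecast of -12.0 kcal/mol for the reaction energy in electronic energy between the separate, relaxed molecules of the two sides at ωB97M-V/def2-TZVP//B3LYP-D3(BJ)/def2-SVP in the gas phase lies 0.6 kcal/mol under the calculated value and counts as a hit.

Does the starting point of the count matter? Taken from the other zero, the calculation has a 32.0 kcal/mol barrier in electronic energy above the minimum at the reactant end of the path at ωB97M-V/def2-TZVP//B3LYP-D3(BJ)/def2-SVP in the gas phase.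

What do other levels make of the same geometries? With the saddle point and the minima on both sides kept as optimised at B3LYP-D3(BJ)/def2-SVP, the barrier in electronic energy above the reactant at its lowest located minimum in the gas phase comes to 25.8 kcal/mol at B3LYP-D3(BJ)/def2-SVP, 24.7 kcal/mol at B3LYP-D3(BJ)/6-31G(d), 33.0 kcal/mol at M06-2X/def2-TZVP, 32.8 kcal/mol at ωB97X-D/def2-SVP and 32.0 kcal/mol at ωB97M-V/def2-TZVP. Against the geometry's own level the shifts are these: set against B3LYP-D3(BJ)/def2-SVP, B3LYP-D3(BJ)/6-31G(d)//B3LYP-D3(BJ)/def2-SVP lowers the barrier, counted from the reactant at its lowest located minimum, by 1.1 kcal/mol, both in electronic energy in the gas phase. Next, set against B3LYP-D3(BJ)/def2-SVP, M06-2X/def2-TZVP//B3LYP-D3(BJ)/def2-SVP raises the barrier, counted from the reactant at its lowest located minimum, by 7.3 kcal/mol, both in electronic energy in the gas phase. Likewise, set against B3LYP-D3(BJ)/def2-SVP, ωB97X-D/def2-SVP//B3LYP-D3(BJ)/def2-SVP raises the barrier, counted from the reactant at its lowest located minimum, by 7.1 kcal/mol, both in electronic energy in the gas phase.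

What does a surrounding medium do? For the polar case, going from the gas phase to the SMD (solvation model based on density) continuum model of acetonitrile at B3LYP-D3(BJ)/def2-SVP, in electronic energy, moves the barrier, counted from the reactant at its lowest located minimum, by 0.4 kcal/mol, which counts as about the same. For the other, going from the gas phase to the SMD (solvation model based on density) continuum model of toluene at B3LYP-D3(BJ)/def2-SVP, in electronic energy, moves the barrier, counted from the reactant at its lowest located minimum, by 0.4 kcal/mol, which counts as about the same.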